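`C[C@:5]1(C2OCCO2)[CH2:8][O:9][C:2]1=O`

Begin with the groups on the ring. C5 carries a methyl group and a cyclic acetal, which is attached through the carbon between its two oxygen atoms. C5 is also bonded to C8, a methylene carbon, and to C2, a carbonyl carbon, so all four of its bonds go to carbon and it bears no hydrogen. O9 joins C8 to C2 and closes the lactone. That lactone ring holds four atoms.

The reaction as drawn is `C[C@:5]1(C2OCCO2)[CH2:8][O:9][C:2]1=O>>C[C:5](C1OCCO1)=[C:2]=O.[CH2:8]=[O:9]`. The step drawn here, read from left to right, is a [2+2] cycloreversion of a beta-lactone to a ketene and a carbonyl compound.

What do the drawn structures require? C5-C8 breaks and O9-C2 breaks. C5-C2 rises to a double bond, and C2 keeps its exocyclic oxygen as the central carbon of the ketene. C5 stands at the other end of that ketene and still bears the methyl group and the acetal. C8-O9 rises to a double bond, and these two atoms end up as formaldehyde.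

Which ring bond should go first? From the structures alone the forecaster reasoned that C5 would stabilize developing electron deficiency or radical character through its two groups and the adjacent carbonyl, a partly mistaken premise, since a carbonyl is an electron acceptor and stabilizes a radical next to it but not a positive charge. The forecaster argued that O9-C2 would be a strong bond to an acyl carbon. It reasoned that this bond would loosen only once C2 had started to become the central carbon of the ketene. C5-C8 was therefore expected to lengthen first, and O9-C2 was expected to break only beyond the saddle point. The path should then run in two stages through one transition state.

Where should the transition state fall, and how high should it stand? The forecaster expected a late transition state because the product side would lie above the reactant in energy and C5 would have to planarize. It also reasoned that the ketene would have to straighten out, and that this large reorganization would push the saddle point toward the products. Cycloreversions that must break a bond from oxygen to an acyl carbon should be demanding, and the forecaster assumed that the groups on C5 would ease the climb somewhat.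

Now to the path itself, from the reactant end onward. Energies are given in electronic energy at B3LYP-D3(BJ)/def2-SVP in the gas phase, unless something else is named, and a barrier is counted from the minimum at the reactant end of the path. Bond orders are Wiberg bond orders in the IAO basis. The two ring bonds to watch are C5-C8 and O9-C2. 1% into the stretch of the path in which the bonds change, the electronic energy at B3LYP-D3(BJ)/def2-SVP in the gas phase stands at 14.1 kcal/mol above the minimum at the reactant end of the path; C5-C8 is 1.58 Å long (bond order 0.93), O9-C2 is 1.38 Å long (0.99).

Where does the transition state lie? The transition state comes at 65% of the stretch of the path in which the bonds change. What do the two ring bonds look like at that place? 65% into the stretch of the path in which the bonds change, the electronic energy at B3LYP-D3(BJ)/def2-SVP in the gas phase stands at 57.1 kcal/mol above the minimum at the reactant end of the path; C5-C8 is 2.19 Å long (bond order 0.34), O9-C2 is 1.96 Å long (0.31). The forecast that O9-C2 would break only beyond the saddle point does not hold: that bond is already largely broken at the saddle point. At 65% of that stretch the path is not yet at its end: the energy there lies 25.9 kcal/mol above the minimum at the product end of the path. The step comes with a 31.2 kcal/mol reaction energy in electronic energy between the minima at the two ends of the path at B3LYP-D3(BJ)/def2-SVP in the gas phase.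

How does the position of the saddle point read? The blind forecast that the transition state would be late holds: judged by how far the bond changes have come, the transition state is late.

How high is this saddle point? The calculation gives a barrier in electronic energy above the minimum at the reactant end of the path at B3LYP-D3(BJ)/def2-SVP in the gas phase that comes to 57.1 kcal/mol. Beside it stands a barrier in electronic energy above the minimum at the reactant end of the path at ωB97M-V/def2-TZVP//B3LYP-D3(BJ)/def2-SVP in the gas phase that comes to 61.5 kcal/mol. The blind forecast of 55.0 kcal/mol for the barrier in electronic energy above the minimum at the reactant end of the path at B3LYP-D3(BJ)/def2-SVP in the gas phase lies 2.1 kcal/mol under the calculated value.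

Do the two ring bonds change one after the other? Here C5-C8 is half changed at 56% of the stretch of the path in which the bonds change, and O9-C2 is half changed at 53% of that stretch. The blind forecast that C5-C8 would change before O9-C2 along the path stays open: the calculation does not settle it.

What shape does the whole climb have? As for the stages of the path, the forecast that the path would run in two stages does not hold: the path runs in one stage.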